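The first thought comes straight off the drawing: `CC(C)C/[N:4]=[C:9](\C)[O:6][C:5](C)=O>>CC(C)C[N:4]([C:5](C)=O)[C:9](C)=[O:6]`. The forecaster thought of an acetyl group swinging from O6 over to N4. The step drawn here, read from left to right, is a Mumm rearrangement.

Read as a chemist reads any scheme, the drawing is simple. N4 and O6 both sit on C9, and C5 is the carbonyl carbon of the acetyl group. The isobutyl group sits on N4, and C9 and C5 each carry a methyl group. One bond forms, N4-C5, and one breaks, O6-C5. In the drawing C9-O6 rises to a double bond and C9-N4 drops to a single bond. No hydrogen moves anywhere.

The forecaster pictured a single cyclic shift with no proton on the move. The lone pair on N4 should attack C5 as O6-C5 stretches. The forecaster judged the electronic demands to be favourable because N4 should be a reasonable nucleophile and C5 an activated carbonyl carbon. The forecaster expected the real cost to lie in the geometry. It reasoned that N4 would have to approach C5 at a poor angle. It also reasoned that C9 would have to accept a change in both of its bonds to N4 and O6. The forecaster assumed that the isobutyl and methyl groups would stay spectators. The forecaster inferred a barrier that an uncatalysed shift in the gas phase could still cross.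

For the geometry, the forecaster expected N4-C5 and O6-C5 to be close in length at the transition state, with the forming bond slightly the longer. The forecaster argued that the product would be the more stable end of the step. The forecaster concluded that the transition state would be central.

Now for the computed answers, starting with the conventions behind them: the level is PBE0-D3(BJ)/def2-SVP//B3LYP-D3(BJ)/def2-SVP in the gas phase and the energies are given in electronic energy with zero-point energy, unless something else is named; a barrier is counted from the minimum at the reactant end of the path. The climb from the reactant comes out as a barrier of 13.4 kcal/mol in electronic energy with zero-point energy above the minimum at the reactant end of the path at PBE0-D3(BJ)/def2-SVP//B3LYP-D3(BJ)/def2-SVP in the gas phase. The blind forecast of 28.0 kcal/mol for the barrier in electronic energy with zero-point energy above the minimum at the reactant end of the path at PBE0-D3(BJ)/def2-SVP//B3LYP-D3(BJ)/def2-SVP in the gas phase was 14.6 kcal/mol too high. The overall change carries a -20.3 kcal/mol reaction energy in electronic energy with zero-point energy between the minima at the two ends of the path at PBE0-D3(BJ)/def2-SVP//B3LYP-D3(BJ)/def2-SVP in the gas phase.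

Next comes the geometry of the saddle point, beginning with the bond being made. The optimised structure has N4-C5 at 1.89 Å at the transition state. The forecast of 1.95 Å for N4-C5 was 0.06 Å too long, which counts as a hit. In the finished product the same bond appears as N4-C5 at 1.42 Å at the product end of the path. Turning to O6-C5, the reactant has O6-C5 at 1.41 Å at the reactant end of the path, and the saddle point has O6-C5 at 1.74 Å at the transition state. The forecast of 1.85 Å for O6-C5 was 0.11 Å too long, which counts as a hit.

Bond orders and charges come next, and bond orders are Wiberg bond orders in the IAO basis and charges are IAO charges, at B3LYP-D3(BJ)/def2-SVP. The two bonds at C5 show a bond order of 0.43 for N4-C5 at the transition state and a bond order of 0.50 for O6-C5. The two bonds at C9 show a bond order of 1.28 for C9-O6 and a bond order of 1.56 for C9-N4.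

The charges are worth following atom by atom along the path. The nitrogen opens with N4 with a charge of -0.35 e at the reactant end of the path and passes through N4 with a charge of -0.28 e at the transition state. The oxygen opens with O6 with a charge of -0.36 e at the reactant end of the path and passes through O6 with a charge of -0.43 e at the transition state. The acetyl carbon opens with C5 with a charge of 0.55 e at the reactant end of the path and passes through C5 with a charge of 0.51 e at the transition state.

How far along the path does the saddle point stand? N4-C5 stands at 40% of its change in bond order, and O6-C5 stands at 45% of its change in bond order. On average the two forming and breaking bonds stand at 42% of their change in bond order, and the calculation adds a synchronicity of 0.94 at the transition state. The blind forecast that the transition state would be central holds: the transition state is central.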